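Here is the reaction, and your job is to name the bonds to be made and broken by their atom labels: `c1c[c:5]([N+:3]#[C-:1])co1>>c1c[c:5]([C:1]#[N:3])co1`. The step drawn here, read from left to right, is a rearrangement of an isocyanide to a nitrile. Which bonds are they? C5-C1 forms and C5-N3 breaks. What is the molecule on the left? It is a furan, a five-membered ring of four carbons and one oxygen, with an isocyano group at C5: C5 is bonded to N3, and N3 is triple-bonded to the terminal carbon C1. N3 has a positive formal charge and C1 a negative one. And on the right? Here a cyano group stands at C5, with C5 bonded to C1 and N3 as the terminal atom, and neither atom has a formal charge. What sits at C5? Its neighbours in the ring are two carbons, each bearing one hydrogen, and one of these two is bonded to the ring oxygen. Reaction energies are differences between the reactant and the product, each at its lowest located minimum; both levels are run on one set of geometries, from B3LYP-D3(BJ)/def2-SVP; the energies are electronic, in the gas phase. This step's reaction energy is -21.5 kcal/mol at B3LYP-D3(BJ)/def2-SVP and -22.3 kcal/mol at ωB97M-V/def2-TZVP; the shift is -0.8 kcal/mol. In this class, with 192 steps counted, the median shift is -0.5 kcal/mol, with eight of ten between -0.6 kcal/mol and -0.3 kcal/mol; among those counted, this step lies under that span. On a further step of the class, the class's rule gives its reaction energy at ωB97M-V/def2-TZVP as the one at B3LYP-D3(BJ)/def2-SVP less 0.5 kcal/mol, allowing 0.2 kcal/mol, as far as that span reaches from the median; the margin is on the shift between the two levels alone, not on how accurate either level is. This step by the rule: -21.5 kcal/mol less 0.5 kcal/mol comes to -22.0 kcal/mol; the calculation at ωB97M-V/def2-TZVP has -22.3 kcal/mol; the difference, 0.3 kcal/mol, is outside the margin.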